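Start with what the forecaster could see: the two structures, the bonds that change, the level, the medium and the question put to it. What it could not see was any number from the calculation. You get the same view here: `C[Si:4](C)(C)[CH2:5][C:2](c1cccc(C#N)c1)=[O:6]>>C[Si:4](C)(C)[O:6][C:2](c1cccc(C#N)c1)=[CH2:5]`.

The step drawn here, read from left to right, is a 1,3-shift of a silyl group from carbon to oxygen.

What can you read off the drawing? On the left, Si4 carries three methyl groups and is bonded to the methylene carbon C5. C5 is joined to the carbonyl carbon C2, which bears O6 and a benzene ring with a cyano group in the meta position. On the right, Si4 is bonded to O6, and C2 and C5 are joined by a double bond. Which bonds change? Si4-C5 breaks and Si4-O6 forms. C5-C2 rises to a double bond, and C2-O6 drops to a single bond.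

Now reason as the forecaster did. What should the passage look like? The forecaster pictured a cyclic arrangement of Si4, C5, C2 and O6. It expected silicon to be briefly bound to its three methyl groups and to both C5 and O6. The forecaster reasoned that silicon would tolerate such an arrangement well.

How high should the barrier be? The forecaster reasoned that the cyano group would withdraw electron density from the ring. It thought that the electron-poor aryl system should ease the negative charge growing on O6 a little. The barrier was expected to lie in the range the forecaster thought usual for silicon shifts of this sort.

What about the two bonds at silicon? The forecaster expected both to be long at the saddle point. It reasoned that the two should be stretched by comparable fractions. It also expected C5-C2 and C2-O6 to be intermediate between single and double. The forecaster concluded that the transition state would sit midway between reactant and product.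

What does the calculation say? Begin with the height of the climb and with how the energies are counted: the level is ωB97M-V/def2-TZVP//B3LYP-D3(BJ)/def2-SVP in the gas phase and the energies are given in free energy (harmonic, 1 M), unless something else is named; a barrier is counted from the reactant at its lowest located minimum. The calculation arrives at a 30.5 kcal/mol barrier in free energy (harmonic, 1 M) above the reactant at its lowest located minimum at ωB97M-V/def2-TZVP//B3LYP-D3(BJ)/def2-SVP in the gas phase. The blind forecast of 26.0 kcal/mol for the barrier in free energy (harmonic, 1 M) above the reactant at its lowest located minimum at ωB97M-V/def2-TZVP//B3LYP-D3(BJ)/def2-SVP in the gas phase came out 4.5 kcal/mol too low. The two sides of the step are set apart by a -9.7 kcal/mol reaction energy in free energy (harmonic, 1 M) between the separate, relaxed molecules of the two sides at ωB97M-V/def2-TZVP//B3LYP-D3(BJ)/def2-SVP in the gas phase. The path runs in one stage.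

Now open up the saddle point. Take the bond that breaks. The optimised structure starts from an Si4-C5 distance of 1.92 Å at the reactant end of the path and reaches an Si4-C5 distance of 2.30 Å at the transition state. The forecast of 2.25 Å for Si4-C5 came out 0.05 Å too short, which counts as a hit.

Turn to the oxygen side. Silicon and oxygen end with an Si4-O6 distance of 1.71 Å at the product end of the path, and the saddle point has an Si4-O6 distance of 2.00 Å at the transition state. The forecast of 2.05 Å for Si4-O6 came out 0.05 Å too long, which counts as a hit.

How far have the bonds come? A word on terms: by bond order is meant the Wiberg bond order in the IAO basis, by charge the IAO charge, at B3LYP-D3(BJ)/def2-SVP. Around silicon, the saddle point shows an Si4-O6 bond order of 0.39 at the transition state and an Si4-C5 bond order of 0.35. Around C2, the same structure has a C5-C2 bond order of 1.37 and a C2-O6 bond order of 1.34.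

What of the charges on the three atoms? Si4 carries 1.12 e on Si4 at the reactant end of the path and then 1.20 e on Si4 at the transition state. C5 carries -0.57 e on C5 at the reactant end of the path and then -0.52 e on C5 at the transition state. O6 carries -0.43 e on O6 at the reactant end of the path and then -0.52 e on O6 at the transition state.

Now put the bond orders on a scale. Si4-O6 stands at 52% of its change in bond order, and Si4-C5 stands at 56% of its change in bond order. On average the two forming and breaking bonds stand at 54% of their change in bond order. At the transition state, Si4-C5 and Si4-O6 are about equally far along. The blind forecast that the transition state would be central holds: this is a central transition state.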